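`CCC(=O)[N-:5][N+:2](C)=[CH2:6].Cl[C:1]#[CH:7]>>CCC(=O)[N:5]1[N:2](C)[CH2:6][C:1](Cl)=[CH:7]1`

`CCC(=O)[N-:5][N+:2](C)=[CH2:6].Br[C:1]#[CH:7]>>CCC(=O)[N:5]1[N:2](C)[CH2:6][C:1](Br)=[CH:7]1`

The two reactions drawn here belong to one class: read from left to right, each is a 1,3-dipolar cycloaddition of an azomethine imine to an alkyne.

Both reactions start from one and the same azomethine imine: a three-atom unit in which C6, a methylene end, is double-bonded to N2, N2 bears a methyl group and the positive formal charge, and N5 bears the negative formal charge and a propanoyl group. The partner in the chloro member is chloroethyne and in the bromo member bromoethyne; in each, C1 carries the halogen, C7 carries a hydrogen, and a triple bond joins the two. The same two bonds form in both members: C6-C1 and N5-C7. No bond is drawn as breaking. C6-N2 drops to a single bond, C1-C7 drops to a double bond, and the formal charges on N2 and N5 disappear. The one group that is changed is the halogen, chlorine in the chloro member and bromine in the bromo member. It sits directly on C1, an atom that gains a bond. Each member gives a neutral five-membered ring holding two adjacent nitrogens and one carbon-carbon double bond. The halogen stays on C1, now a ring carbon of that double bond.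

Both members' barriers are counted from the separated molecules; the numbers compared are barriers at B3LYP-D3(BJ)/def2-SVP in the gas phase; two barriers that lie 1.0 kcal/mol or less apart count as too close to call; one set of geometries, from B3LYP-D3(BJ)/def2-SVP, serves both kinds of energy, and the harmonic frequencies come from there too; the free energies are for 298.15 K, each molecule taken as an ideal gas at 1 atm; at the saddle point the two molecules move as one: of two molecules' translation and rotation only one molecule's is left, and the free energy counts that loss where the electronic energy does not.

In electronic energy the calculation gives 8.1 kcal/mol for the chloro member and 7.0 kcal/mol for the bromo member; between the two lies a gap of 1.1 kcal/mol, the bromo member being the lower.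

In free energy one finds a barrier of 20.2 kcal/mol for the chloro member and of 19.1 kcal/mol for the bromo member, a gap of 1.1 kcal/mol with the bromo member as the lower.

Between electronic energy and free energy the two barriers move by +12.1 kcal/mol (the chloro member) and +12.1 kcal/mol (the bromo member); the gap, the bromo member's barrier less the chloro member's, stays at -1.1 kcal/mol: unchanged to the tenth.

Over 150 counted pairs, made of 171 reactions of this class, the same change of the kind of energy moves a barrier by 13.8 kcal/mol in the median and a pair's gap by 0.6 kcal/mol, sizes without sign; eight of ten gaps move by 1.0 kcal/mol or less; of the 104 pairs with a called gap in electronic energy the order is the same in free energy for 91, the other way round for none and too close to call for 13; the class's count takes in this pair too.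

If a further pair of this class is in question, what the gap is in electronic energy serves as the estimate in free energy, and eight of ten stay within 1.0 kcal/mol of that; the barriers themselves move at least twice as far: 13.8 kcal/mol in the median against 0.6 kcal/mol; these numbers leave aside how near the harmonic treatment comes to the truth.

Here the gap moves by 0.0 kcal/mol, which is within the allowance of 1.0 kcal/mol; the order of the two holds, with the bromo member the lower in electronic energy as in free energy.

How often such an estimate holds was counted on some computed cases of the class; for further cases it may hold less often.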